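On the imine `C[C:2](C)=[N:7]c1cccc(Cl)c1`, C2 carries two methyl groups and N7 carries a phenyl ring with a chlorine meta to the nitrogen, and a double bond joins C2 to N7. On the amine borane `[BH3-:6][NH3+:5]`, B6 and N5 each carry three hydrogens, with a formal negative charge on B6 and a formal positive charge on N5. The whole step as drawn is `[BH3-:6][NH3+:5].C[C:2](C)=[N:7]c1cccc(Cl)c1>>[BH2:6][NH2:5].C[CH:2](C)[NH:7]c1cccc(Cl)c1`. The step drawn here, read from left to right, is a transfer of two hydrogens from an amine borane to an imine. To read the drawing, I keep track of the two hydrogens that change partners. H5 starts on N5 and passes to N7: H5-N5 breaks and H5-N7 forms. H6 starts on B6 and passes to C2: B6-H6 breaks and H6-C2 forms. C2-N7 drops to a single bond. In the amine product, N7 is bonded to the former H5, the ring and C2, while C2 is bonded to the former H6, N7 and the two methyl groups. In the boron product, B6 is left with two hydrogens and N5 with two, and neither atom carries a formal charge. The barriers told here are electronic energies, all at B3LYP-D3(BJ)/def2-SVP; the structures are the gas-phase ones throughout, and a solvent model is laid on them in single-point calculations; the zero of every barrier is the separated molecules. For this step a barrier of 5.4 kcal/mol in the gas phase stands beside one of 11.6 kcal/mol in a conductor-like polarizable continuum model of toluene, a shift of +6.2 kcal/mol with the change of medium. Among the steps counted for the class, 117 in all, the shifts centre on a median of +5.2 kcal/mol, with eight of ten inside +3.7 kcal/mol to +6.1 kcal/mol; this step, itself counted, lies above that span. As for a further step of this class, the barrier in the conductor-like model of toluene is estimated as the one in the gas phase plus 5.2 kcal/mol; the margin that goes with the estimate is 1.5 kcal/mol, the farthest that the span runs from its median; the margin tells how well the one medium's barrier can stand in for the other's, nothing on the continuum model's accuracy. Worked through for this step, 5.4 kcal/mol plus 5.2 kcal/mol equals 10.6 kcal/mol; computed in the conductor-like model of toluene, the barrier is 11.6 kcal/mol; the two lie 1.0 kcal/mol apart, inside the margin; without the 5.2 kcal/mol of the rule the gap is 6.2 kcal/mol; the margin goes by the span's longer side, so a step past the end that lies nearer the median may still be inside it. On the same geometries the more reliable ωB97M-V/def2-TZVP gives this step a gas-phase barrier of 12.5 kcal/mol.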